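What could the forecaster see, and what not? It saw the two drawn structures, the list of bonds that change, the method and the medium. It saw no energy, no distance and no bond order.

What do the structures show? The reactant is `NC1C([CH:8]=[CH2:7])[O:5][CH:9]1[OH:1]`, a four-membered ring that holds O5 and C9. C9 bears the hydroxyl group made of O1 and H1, and the opposite ring carbon bears the vinyl group made of C8 and C7. The product is `NC(C1[O:5][CH:8]1[CH3:7])[CH:9]=[O:1]`, a three-membered ring that holds O5 and C8, with a methyl group on C8 and an aldehyde group at C9.

Which bonds must change between the two pictures? C9-O5 breaks and O1-H1 breaks. C7-H1 forms and C8-O5 forms. C9-O1 rises to a double bond, and C8-C7 drops to a single bond. The six reacting atoms form a ring at the transition state.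

How high did the forecaster think the barrier would be? The forecaster reasoned that a hydrogen handed from oxygen to an unsaturated carbon would be costly, since it thought carbon a poor acceptor next to oxygen. The forecaster argued that one small ring would only be exchanged for another small ring, so that the ring change would pay back next to nothing. It thought that the gain from the new aldehyde and the new methyl group would be limited. The forecaster judged that the amino group might help somewhat as positive character built up at C8, but was probably mistaken about that help, since saturated carbons separate the group from C8. A high barrier was therefore expected.

Where did it expect the hydrogen to sit? The forecaster pictured H1 roughly between O1 and C7. It reasoned that the weak carbon acceptor should leave H1 somewhat closer to the oxygen.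

What look did it expect for the transition state? The forecaster reasoned that the heavy-atom changes and the hydrogen transfer would advance jointly, with neither expected to be close to complete. It concluded that the transition state should be central.

What does the saddle point look like in the calculation? The geometry has lengths of 2.00 Å for C9-O5 and 1.34 Å for O1-H1 and 1.32 Å for C7-H1 and 2.06 Å for C8-O5 at the transition state.

How far has each bond changed there? A word on terms comes in here: by bond order is meant the Wiberg bond order in the IAO basis, by charge the IAO charge, at B3LYP-D3(BJ)/def2-SVP on the data set's geometries. On the two breaking bonds: C9-O5 has made 62% of its change in bond order at the transition state, and O1-H1 has made 61% of its change in bond order. On the two forming bonds: C7-H1 has made 51% of its change in bond order, and C8-O5 has made 37% of its change in bond order. Over all four, on average the four forming and breaking bonds stand at 53% of their change in bond order. The two bonds that change in order only show a bond order of 1.56 for C9-O1 and a bond order of 1.39 for C8-C7.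

How is the charge spread over the transfer? The calculation gives a charge of 0.27 e on H1, with a charge of -0.41 e on O1 and a charge of -0.46 e on C7.

How are the energies to be read? The convention is this: unless something else is named, an energy here is an electronic energy at B3LYP-D3/TZVP in the gas phase, and a barrier is counted from the reactant as the data set optimised it on its own. The energies are the RGD1 data set's own, at B3LYP-D3/TZVP; the set assigned the saddle point to this reaction with a trained classifier and reports no path followed from it at a DFT level; bond orders and charges are ours, at B3LYP-D3(BJ)/def2-SVP on the data set's geometries. The data set lists this step in the opposite direction: the side told here as the reactant is the one that it lists as the product, and the barrier told here is counted from the data set's own energies of the saddle point and of that side.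

How high is the barrier? The calculation gives a barrier in electronic energy at B3LYP-D3/TZVP in the gas phase (above the reactant as the data set optimised it on its own) that comes to 55.2 kcal/mol.

What separates the two sides? The calculation gives a reaction energy in electronic energy at B3LYP-D3/TZVP in the gas phase (between the molecules of the two sides, each as the data set optimised it on its own) that comes to -2.7 kcal/mol. For the way back it gives a reverse barrier of 57.9 kcal/mol in electronic energy at B3LYP-D3/TZVP in the gas phase (above the product as the data set optimised it on its own).

What became of each item? On the barrier: the blind forecast of 44.0 kcal/mol for the barrier in electronic energy at B3LYP-D3/TZVP in the gas phase (above the reactant as the data set optimised it on its own) came out 11.2 kcal/mol too low. On the oxygen side of the hydrogen: the blind forecast of 1.28 Å for O1-H1 at the transition state came out 0.06 Å too short, which counts as a hit. On the carbon side of the hydrogen: the forecast of 1.42 Å for C7-H1 came out 0.10 Å too long, which counts as a hit. On the look of the saddle point: the blind forecast that the transition state would be central holds: the saddle point is central.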